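The bonds to be made and broken are named by the atom labels of the reaction as drawn: `[CH:2]#[N+:9][NH-:6].C[C:1](C=O)=[CH2:5]>>C[C@@:1]1(C=O)[NH:6][N:9]=[CH:2][CH2:5]1`. As drawn, from left to right, this step is a 1,3-dipolar cycloaddition of a nitrile imine to an alkene. Two bonds have to be made, C2-C5 and N6-C1, and none has to be broken outright. The three-atom partner is a chain of C2, N9 and N6. C2 carries one hydrogen and is triply bonded to N9, which bears the positive formal charge; N6, singly bonded to N9, carries one hydrogen and the negative formal charge. The alkene has its double bond between C1 and C5. C5 is a methylene end, with two hydrogens and no other substituent. C1 is the substituted end: it carries a methyl group and a formyl group, and neither group takes part in the bond changes as drawn. The pairing as drawn joins the carbon end of the three-atom chain, C2, to the methylene end C5, and the nitrogen end, N6, to the substituted carbon C1. C2-N9 drops to a double bond and C5-C1 drops to a single bond. The N9-N6 link is drawn single on both sides of the arrow. In the product, the two new bonds close a ring of five atoms, and the formal charges are gone. C1 now bears four different substituents, the methyl group, the formyl group, N6 and C5, and is drawn with one defined configuration; N6 and C2 each keep their hydrogen, C2 stands in a ring double bond to N9, and C5 is a ring methylene. The geometries come from B3LYP-D3(BJ)/def2-SVP; the barriers, electronic energies in the gas phase, count from the complex of the two partners. From the separated molecules this step's barrier at B3LYP-D3(BJ)/def2-SVP reads 0.7 kcal/mol; they first bind to a complex 8.2 kcal/mol below them, and from that complex the barriers here are counted. One caution: in a basis of this size each partner borrows the other's basis functions once the two are close, which lowers the complex and the transition state by a few kcal/mol against the separated molecules (basis-set superposition). +1.3 kcal/mol: by so much this step's barrier moves from B3LYP-D3(BJ)/def2-SVP, 8.9 kcal/mol, to ωB97M-V/def2-TZVP, 10.2 kcal/mol. The 285 steps of its class computed alike show +1.8 kcal/mol in the median for that change, eight of ten between +0.5 kcal/mol and +3.1 kcal/mol: this step lies inside that span. A next step of this class computed alike: its barrier at B3LYP-D3(BJ)/def2-SVP plus the class's median, give or take 1.3 kcal/mol, is what to expect at ωB97M-V/def2-TZVP: it held in eight of ten or more of these steps. On this step itself 8.9 kcal/mol with the median added gives 10.7 kcal/mol, 0.5 kcal/mol from the 10.2 kcal/mol at ωB97M-V/def2-TZVP: within that allowance; with nothing added the two barriers lie 1.3 kcal/mol apart; this step is one of the 285 steps counted.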